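Question: which bonds change in the step `C[C:5](F)=[C:9]=O.COC(=O)OC[CH:7]=[O:4]>>COC(=O)OC[C@H:7]1[C@@:5](C)(F)[C:9](=O)[O:4]1`, and how high is its barrier?

Start with the groups on the reacting atoms. C5 carries a methyl group and a fluorine, and a double bond joins it to C9. C9 has one further double bond, to an oxygen that bears no label, so this partner, `C[C:5](F)=[C:9]=O`, is a ketene with two double bonds meeting at C9. The other partner, `COC(=O)OC[CH:7]=[O:4]`, is an aldehyde: C7 carries one hydrogen and a double bond to O4. The methylene group next to C7 carries an oxygen, and that oxygen belongs to a methyl carbonate group. This side chain stands one carbon away from C7 and appears unchanged on the product side.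

Now read the product, `COC(=O)OC[C@@H:7]1[O:4][C:9](=O)[C@:5]1(C)F`. It is drawn with a four-membered ring of three carbons and one oxygen, a beta-lactone. Going round that ring, C5 is bonded to C7, C7 to O4, O4 to C9, and C9 back to C5. So C5-C7 forms, a new carbon-carbon bond, and C9-O4 closes the ring, a new carbon-oxygen bond. C5-C9 drops to a single bond, and C7-O4 drops to a single bond. C9 keeps its double bond to the unlabelled oxygen and ends as the carbonyl carbon of the ring. C5 ends with four different groups: methyl, fluorine, C7 and C9. C7 also ends with four different groups: hydrogen, the side chain, O4 and C5. Both are drawn with a defined configuration in the product. Every atom of the two partners is present in the product, and the two reacting molecules become one.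

Each number in a solvent rests on single points at the gas-phase geometries, in electronic energy at B3LYP-D3(BJ)/def2-SVP, and is set against the gas phase; the barrier is counted from the complex of the two partners; up to 0.5 kcal/mol counts as about the same. The calculation gives this step a barrier of 19.8 kcal/mol in the gas phase. With the conductor-like model, acetonitrile lowers the barrier by 0.4 kcal/mol; toluene lowers it by 0.3 kcal/mol: both count as about the same as in the gas phase. With SMD, acetonitrile lowers the barrier by 0.8 kcal/mol; toluene lowers it by 0.5 kcal/mol: the second counts as about the same as in the gas phase. Which of the two continuum models is used, the conductor-like one or SMD, moves the barrier by no more than 0.5 kcal/mol for either solvent. The charges are IAO charges. The labelled atoms are, as drawn, C5 and C9 of the ketene and C7 and O4 of the aldehyde, and at them C5-C7 and C9-O4 form and C5-C9 and C7-O4 drop to single bonds. Signs aside, the labelled atoms bear about as much charge at the transition state as at the reactant end of the path. Of every 100 steps computed alike whose labelled atoms bear about as much charge, signs aside, at the transition state, acetonitrile in the conductor-like model lowers the barrier in 51, leaves it about the same in 33 and raises it in 16: this step is one of the 33 with about the same barrier; in SMD acetonitrile lowers this step's barrier.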